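Start with what sits on the reacting atoms. The ring compound `N[C:5]1([OH:4])C[CH:6]1O` is a three-membered carbon ring. C5 carries an amino group and a hydroxyl group, the latter being O4 with H4 on it. Its ring neighbour C6 carries a hydroxyl group of its own and one hydrogen. The other molecule, `C[CH:1]=[O:2]`, is an aldehyde: C1 bears a methyl group, one hydrogen and the doubly bonded O2. The product `C[CH:1]([OH:2])[CH:6](O)C[C:5](N)=[O:4]` is an open chain. To get there, C6-C1 forms and O2-H4 forms, while C6-C5 breaks and O4-H4 breaks. In the drawn structures C5-O4 rises to a double bond, giving a primary amide, and C1-O2 drops to a single bond. The atoms O4, H4, O2, C1, C6 and C5 make up a ring of six in the transition state.

What would one expect from the structures alone? The forecaster reasoned that opening the small ring and making the amide carbonyl should help the step along. It also thought that cutting a true carbon-carbon bond with a neutral carbon as nucleophile and an unassisted aldehyde should cost a good deal, so it expected a barrier typical of neutral one-step processes of this kind. On the sequence, the forecaster argued that attack of C6 on C1 would build negative charge on O2, and that only then would O2 pull H4 off O4. The forecaster assumed that the ring would open progressively and that the carbonyl at C5 would appear only at full opening, so the transition state should sit midway. It expected a single pass over one transition state.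

Before walking the path, two conventions: barriers are counted from the complex of the two partners; unless something else is named they are given in electronic energy, in the gas phase, at B3LYP-D3(BJ)/def2-SVP, and bond orders are Wiberg bond orders in the IAO basis.

Look at the ring bond and the hydroxyl proton where the stretch opens: at 3% of the stretch of the path in which the bonds change the electronic energy at B3LYP-D3(BJ)/def2-SVP in the gas phase is 15.6 kcal/mol above the complex of the two partners, with C6-C1 at 2.54 Å (bond order 0.08), O2-H4 at 1.72 Å (0.10), C6-C5 at 1.64 Å (0.78), O4-H4 at 0.98 Å (0.77).

The next thing to ask is where the top of the path lies. The calculation gives the transition state lies at 39% of the stretch of the path in which the bonds change. On the position: the blind forecast that the transition state would be central does not hold: judged by how far the bond changes have come, the transition state is early.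

How high is that top? The calculation gives a 22.6 kcal/mol barrier in electronic energy above the complex of the two partners at B3LYP-D3(BJ)/def2-SVP in the gas phase. Single points on the same geometries give a 27.3 kcal/mol barrier in electronic energy above the complex of the two partners at ωB97M-V/def2-TZVP//B3LYP-D3(BJ)/def2-SVP in the gas phase. On the height: the blind forecast of 30.0 kcal/mol for the barrier in electronic energy above the complex of the two partners at B3LYP-D3(BJ)/def2-SVP in the gas phase came out 7.4 kcal/mol too high.

Now the sequence of the four bonds. For the ring bond and the proton, the calculation finds that along the path C6-C5 changes before O4-H4. For the two bonds to H4, along the path O4-H4 and O2-H4 change together. On the new carbon-carbon bond against the proton: the blind forecast that C6-C1 would change before O4-H4 along the path stays open: the calculation does not settle it. On the shape of the path: the forecast that the path would run in one stage holds: the path has a single stage.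

What remains is to see where the new carbon-carbon bond and the transferred proton stand at the product end: at 98% of the stretch of the path in which the bonds change the electronic energy at B3LYP-D3(BJ)/def2-SVP in the gas phase is -15.2 kcal/mol above the complex of the two partners, with C6-C1 at 1.89 Å (bond order 0.84), O2-H4 at 0.99 Å (0.74), C6-C5 at 2.24 Å (0.05), O4-H4 at 1.64 Å (0.12).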